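In `N/[C:1]([C:6](=[O:3])[OH:8])=[CH:2]/O>>N[C:1](=[C:6]=[O:3])[CH:2](O)[OH:8]`, C1 is a doubly bonded carbon that bears an amino group and the carboxylic acid carbon C6, and its partner in the double bond, C2, bears a hydroxyl group and one hydrogen. A carbon-oxygen bond forms, a carbon-oxygen bond breaks, a carbon-carbon single bond becomes a double bond and a carbon-carbon double bond becomes a single bond: this step and the other members of its class, steps that start from one molecule, taken from two public data sets and computed anew, share this pattern of bonds. Membership goes by the changing bonds and by which of them share an atom, not by what else the molecule bears; the largest member has 10 non-hydrogen atoms.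

On C6 sit the carbonyl oxygen O3 and the hydroxyl oxygen O8, and O8 carries its hydrogen on both sides of the arrow. No hydrogen changes its atom anywhere in the drawing. C6-O8 breaks and C2-O8 forms, which hands O8 from the acid carbon to C2, the carbon that holds the other hydroxyl group. C1-C2 drops to a single bond, and C6-C1 rises to a double bond. At the saddle point C1, C2, C6 and O8 form a ring of four atoms, with O3 outside it. The product `N[C:1](=[C:6]=[O:3])[CH:2](O)[OH:8]` is a ketene that bears the amino group on C1, and C2 is now a carbon with two hydroxyl groups and one hydrogen.

In this class one molecule passes through the saddle point; level, geometries and harmonic frequencies: B3LYP-D3(BJ)/def2-SVP, gas phase; both barriers count from the minimum at the reactant end of the path. To the electronic barrier is added the change in zero-point energy, the energy that a molecule's vibrations keep even at absolute zero. With zero-point energy the barrier of this step reads 62.6 kcal/mol, in electronic energy 64.6 kcal/mol: they differ by the correction, -2.0 kcal/mol. The class is counted over 284 steps: their median correction is -2.5 kcal/mol, and four in five of them fall between -3.2 kcal/mol and -1.6 kcal/mol; the step told here lies inside that range. For a further step of the class: its electronic barrier less 2.5 kcal/mol, margin 0.9 kcal/mol: enough in at least four of five counted steps. For this step the median correction gives 62.1 kcal/mol, the computed barrier 62.6 kcal/mol: a gap of 0.5 kcal/mol, inside the margin.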